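`F[C:8](=[CH2:9])/[CH:6]=[CH:11]\[CH:10]=[CH:1]/[CH3:7]>>F/[C:8]([CH3:9])=[CH:6]/[CH:11]=[CH:10]\[CH:1]=[CH2:7]`

`C[Si](C)(C)[C:8](=[CH2:9])/[CH:6]=[CH:11]\[CH:10]=[CH:1]/[CH3:7]>>C[Si](C)(C)/[C:8]([CH3:9])=[CH:6]/[CH:11]=[CH:10]\[CH:1]=[CH2:7]`

One class holds both reactions shown: taken from left to right as drawn, either one is a [1,7]-sigmatropic hydrogen shift.

Both reactions share one open chain of seven carbons, in the sequence C9, C8, C6, C11, C10, C1, C7. On the left-hand side, in the fluoro member and the trimethylsilyl member alike, that chain is a triene with a methylene end at C9 and a methyl end at C7, and H7 is one of the three hydrogens of that methyl end. On the right-hand side it is again a triene, with the ends swapped: a methyl end at C9, holding H7, and a methylene end at C7.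

Same bond changes in both members. H7-C9 forms. H7-C7 breaks. C7-C1, C10-C11 and C6-C8 each rise to a double bond. C1-C10, C11-C6 and C8-C9 each drop to a single bond.

One group is changed from member to member: a fluoro group in the fluoro member, a trimethylsilyl group in the trimethylsilyl member. On both sides it is bonded to C8. That atom carries two of the bonds that change, C6-C8 and C8-C9, and it is next to C9, the carbon of the new bond to H7. Four carbons separate it from C7.

Structures are not part of the comparison: reactants and products are those optimised at B3LYP-D3(BJ)/def2-SVP for both levels; both reaction energies are defined alike: the difference between the reactant and the product, each at its lowest located minimum, with the left-hand side subtracted; the reaction energies compared are electronic ones, for the gas phase; two reaction energies within 1.0 kcal/mol of each other are too close to call; otherwise the more negative one is named as the lower.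

At B3LYP-D3(BJ)/def2-SVP the reaction energy of the fluoro member is -1.8 kcal/mol and that of the trimethylsilyl member -3.1 kcal/mol, so that the trimethylsilyl member lies 1.3 kcal/mol lower.

For the reaction energy at ωB97M-V/def2-TZVP the calculation returns -2.7 kcal/mol for the fluoro member and -1.8 kcal/mol for the trimethylsilyl member, 0.9 kcal/mol from each other: no lower member is named.

The difference, the trimethylsilyl member's reaction energy less the fluoro member's, is what a formal exchange would cost or give: the trimethylsilyl member's reaction forwards together with the fluoro member's backwards.

As the level changes, the fluoro member's reaction energy shifts by -0.9 kcal/mol, the trimethylsilyl member's by +1.3 kcal/mol; the difference reads -1.3 kcal/mol at B3LYP-D3(BJ)/def2-SVP and +0.9 kcal/mol at ωB97M-V/def2-TZVP and so changes by 2.2 kcal/mol.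

In this class, where 164 pairs of 66 reactions are counted, a pair's difference changes by a median of 1.2 kcal/mol, against 0.7 kcal/mol for a reaction energy alone, both as sizes; in eight pairs out of ten the change is 2.3 kcal/mol or less; of 96 pairs with a lower member at B3LYP-D3(BJ)/def2-SVP, that member is still the lower at ωB97M-V/def2-TZVP in 80, the other one in none, and the call is too close in 16; this pair is part of that count.

For a pair of the class that was not counted, the difference at ωB97M-V/def2-TZVP can be put equal to the one at B3LYP-D3(BJ)/def2-SVP, a rule that is off by 2.3 kcal/mol or less eight times out of ten; in 80 of the 96 ranked pairs the lower member stays the same; single reaction energies are shifted no more than differences in this class: 0.7 kcal/mol against 1.2 kcal/mol in the median; agreement between the two settings is counted; the accuracy of either level is a separate matter.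

This pair's own difference changes by 2.2 kcal/mol between the two settings, within the rule's 2.3 kcal/mol; at B3LYP-D3(BJ)/def2-SVP the lower reaction energy belongs to the trimethylsilyl member; at ωB97M-V/def2-TZVP the call is too close.

How often such an estimate holds was counted on some computed cases of the class; for further cases it may hold less often.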